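The bonds to be made in `CC[N+:7](=[CH2:9])[O-:1].N#CC[N:8]=[CH2:3]>>CC[N:7]1[CH2:9][N:8](CC#N)[CH2:3][O:1]1` are C9-N8, from the methylene carbon of the nitrone to the imine nitrogen, and O1-C3, from the nitrone oxygen to the methylene carbon of the imine. As drawn, from left to right, this step is a 1,3-dipolar cycloaddition of a nitrone to an imine. The nitrone `CC[N+:7](=[CH2:9])[O-:1]` has its ethyl group on N7, which bears the formal positive charge and is double-bonded to the methylene carbon C9; O1, singly bonded to N7, bears the formal negative charge. The imine `N#CC[N:8]=[CH2:3]` is uncharged: its methylene carbon C3 is double-bonded to N8, and N8 carries a cyanomethyl group. C9-N7 drops to a single bond, and N8-C3 drops to a single bond. The product `CC[N:7]1[CH2:9][N:8](CC#N)[CH2:3][O:1]1` is an uncharged five-membered ring in which C9 bears N7 and N8, C3 bears N8 and O1, and the cyanomethyl group stands on N8 as its third single bond. Both barriers count from the separated molecules, at B3LYP-D3(BJ)/def2-SVP in the gas phase, with geometries and harmonic frequencies of that level; in this class two molecules meet at the saddle point. To the electronic barrier is added the change in zero-point energy, the energy that a molecule's vibrations keep even at absolute zero. For this step the calculation gives 2.3 kcal/mol in electronic energy and 4.3 kcal/mol with zero-point energy: its correction is +2.0 kcal/mol. The class is counted over 64 steps: their median correction is +2.0 kcal/mol, and four in five of them fall between +1.6 kcal/mol and +2.2 kcal/mol; the step told here lies inside that range. With 2.0 kcal/mol added, the electronic barrier met the barrier with zero-point energy within 0.4 kcal/mol in at least four of five counted steps; the same serves for a further step of the class. Applied here the rule yields 4.3 kcal/mol, the calculation 4.3 kcal/mol; that leaves 0.0 kcal/mol, which is inside the margin.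

How often such an estimate holds was counted on some computed cases of the class; for further cases it may hold less often.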